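How high is the barrier for `CC(C)OC[C:8]#[CH:6].C[BH:5]C>>CC(C)OC/[CH:8]=[CH:6]/[B:5](C)C`, and what does its transition state look like?

On seeing these structures the forecaster thought of B5 as a Lewis-acidic centre with an empty orbital that would add to C6, while H5 would pass to C8 as a hydride-like hydrogen. Look at the drawing with that in mind. C6 is the terminal carbon of the triple bond, and C8 is the internal carbon, which carries the chain with the ether oxygen. B5 bears two methyl groups and H5. Three bonds are in play: C6-B5 forms, C8-H5 forms and B5-H5 breaks.

The forecaster reasoned that the two methyl groups would make boron a weaker acceptor than a bare borane and would raise the barrier. It reasoned that the ether oxygen would draw electron density from the triple bond and would nudge the barrier upward. The forecaster inferred a figure for the barrier above the separated molecules from these two considerations. The forecaster argued that a strongly exothermic step should have an early transition state because a strong carbon-boron bond would drive it. It expected B5-H5 to be stretched somewhat from its normal value and C8-H5 to be still long at that point.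

Now let us leave the reasoning from the drawing and open the calculation. We will take the energy, then the geometry, then the bond orders.

The step drawn here, read from left to right, is a hydroboration of an alkyne by a free monomeric borane, boron and hydrogen adding to one side over four centres. Partner A is `[CH:6]#[C:8]COC(C)C`, which bears C6 and C8, and partner B is `C[BH:5]C`, which bears H5 and B5. Along the path the bonds change in one stage.

Before any energy we need its footing: the level is B3LYP-D3(BJ)/def2-SVP in the gas phase and the energies are given in electronic energy, unless something else is named; a barrier is counted from the separated molecules. For your question on the barrier, the calculation gives a barrier in electronic energy above the complex of the two partners at B3LYP-D3(BJ)/def2-SVP in the gas phase that comes to 4.8 kcal/mol. Counted from the complex of the two partners the barrier in electronic energy at B3LYP-D3(BJ)/def2-SVP in the gas phase is 4.5 kcal/mol higher than counted from the separated molecules. One caution: in a basis of this size each partner borrows the other's basis functions once the two are close, which lowers the complex and the transition state by a few kcal/mol against the separated molecules (basis-set superposition).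

What does the climb cost each partner, and what pays it back? The electronic distortion energy of partner B at B3LYP-D3(BJ)/def2-SVP in the gas phase, 20.4 kcal/mol, is larger than that of partner A, 7.0 kcal/mol. The 7.0 kcal/mol of electronic energy to distort partner A, the 20.4 kcal/mol of electronic energy to distort partner B and the electronic interaction energy of -27.1 kcal/mol between them add up to the barrier of 0.3 kcal/mol in electronic energy above the separated molecules at B3LYP-D3(BJ)/def2-SVP in the gas phase. The blind forecast of 9.0 kcal/mol for the barrier in electronic energy above the separated molecules at B3LYP-D3(BJ)/def2-SVP in the gas phase was 8.7 kcal/mol too high.

Which pairing of frontier orbitals stands closer in energy? The gap from the HOMO of partner B to the LUMO of partner A, 9.0 eV, is larger than the gap from the HOMO of partner A to the LUMO of partner B, 6.5 eV. The step as a whole carries a reaction energy in electronic energy between the separate, relaxed molecules of the two sides at B3LYP-D3(BJ)/def2-SVP in the gas phase that comes to -56.2 kcal/mol.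

Now the geometry, bond by bond. For the new bond to boron, the optimised structure has C6-B5 measuring 1.77 Å at the transition state, set against C6-B5 measuring 1.56 Å at the product end of the path. The bond that breaks comes with B5-H5 measuring 1.21 Å at the reactant end of the path and B5-H5 measuring 1.25 Å at the transition state. The forecast of 1.34 Å for B5-H5 was 0.09 Å too long, which counts as a hit. For the new bond to hydrogen, the calculation has C8-H5 measuring 1.10 Å at the product end of the path and C8-H5 measuring 1.85 Å at the transition state. The forecast of 1.60 Å for C8-H5 was 0.25 Å too short.

What moves at the saddle point? It carries a single imaginary frequency of 299i cm-1. C8-H5 makes up 83% of the stretching of the three forming and breaking bonds in the imaginary mode.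

That leaves your question on the look of the transition state, and for it we need one more convention: by bond order is meant the Wiberg bond order in the IAO basis, by charge the IAO charge. Boron shows a charge of 0.21 e on B5 at the reactant end of the path and then a charge of 0.03 e on B5 at the transition state. The old triple bond shows a bond order of 2.30 for C6-C8. How far have the three bonds come? C6-B5 has covered 49% of the way to its product bond order, while C8-H5 has covered 12% of the way to its product bond order. B5-H5 has covered 21% of the way to its product bond order. On average the three forming and breaking bonds stand at 28% of their change in bond order. On the look of the saddle point as a whole, the blind forecast that the transition state would be early holds: the transition state is early.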